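Two alkyl groups sit next to the reacting bonds in `CC(C)[C:3]1=[CH:5][S:1][C@H:9]1C>>CC(C)/[C:3]([CH:5]=[S:1])=[CH:9]\C`: an isopropyl group on C3 and a methyl group on C9.

The step drawn here, read from left to right, is a four-electron ring opening of a 2H-thiete.

The reactant is a four-membered ring of S1, C5, C3 and C9, with a double bond between C3 and C5. C5 carries one hydrogen. C9 is the stereocentre of the ring: it bears the methyl group and one hydrogen, and sits between S1 and C3. S1-C9 breaks. S1-C5 rises to a double bond, C3-C9 rises to a double bond, and C5-C3 drops to a single bond. The product is an open chain: S1 is a terminal sulfur on C5, and C3 bears the isopropyl group, with the methyl group on C9 drawn cis to it.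

Gas phase, electronic energies, barriers from the reactant at its lowest located minimum; the geometries come from B3LYP-D3(BJ)/def2-SVP.

Between B3LYP-D3(BJ)/def2-SVP and B3LYP-D3(BJ)/def2-TZVP this step's barrier moves by -0.3 kcal/mol: from 22.6 kcal/mol to 22.3 kcal/mol.

In its class the 106 steps computed alike have a median move of 0.0 kcal/mol; eight of ten moves range from -0.3 kcal/mol to +0.6 kcal/mol: this step lies at the lower edge of that span.

In the median the class hardly moves, by 0.0 kcal/mol: what matters is the allowance; the B3LYP-D3(BJ)/def2-TZVP barrier of a next step computed alike is estimated from its B3LYP-D3(BJ)/def2-SVP barrier by adding the class's median, and 0.6 kcal/mol is the allowance: eight of ten or more of the steps counted came within the allowance.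

Left as they are, this step's two barriers are 0.3 kcal/mol apart; after the median is added the sum, 22.6 kcal/mol, stands 0.3 kcal/mol away, within the allowance.

This step belongs to the 106 steps counted.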